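`Fc1ccc([N:5]=[N+:3]=[N-:4])cc1.C[C:1]#[CH:7]>>C[c:1]1[n:4][n:3][n:5](-c2ccc(F)cc2)[cH:7]1`

`Fc1ccc([N:5]=[N+:3]=[N-:4])cc1.COC[C:1]#[CH:7]>>COC[c:1]1[n:4][n:3][n:5](-c2ccc(F)cc2)[cH:7]1`

The pair shown is made of two reactions of a single class: each time, from left to right as drawn, a 1,3-dipolar cycloaddition of an azide to an alkyne.

The single change between the two structures is the group on C1: the methyl member carries a methyl group there, the methoxymethyl member a methoxymethyl group, whose methylene carbon is bonded to C1 and whose oxygen bears a terminal methyl. The left-hand side of each reaction holds two separate molecules: the fluorophenyl azide, with its nitrogen chain N5, N3, N4 and the aryl ring on N5, and an alkyne whose triple bond joins C1 to C7, with a hydrogen on C7. The right-hand side holds one molecule, built on a five-membered ring of three nitrogens and two carbons. In both members, N5-C7 and N4-C1 are the new bonds, and they close this ring. The drawing has no bond that breaks. The triple bond between C1 and C7 is gone from the right-hand side, where these two atoms are joined as neighbours in the ring. The formal charges of the azide, plus on N3 and minus on N4, are absent there as well. On the left-hand side the changed group sits directly on C1, an alkyne carbon and one end of the new bond N4-C1. On the right-hand side it sits on that same atom, now a ring carbon bonded to N4 and C7.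

For both members the reaction energy is taken between the separate, relaxed molecules of the two sides, right-hand side less left-hand side; reaction energies are ranked with their signs, the more negative being the lower, and not ranked at 1.0 kcal/mol or less apart; in the solvent model no structure is relaxed again: reactants and products stand as optimised in the gas phase; the four reaction energies are electronic energies, computed at B3LYP-D3(BJ)/def2-SVP.

In the gas phase, -70.3 kcal/mol is computed as the reaction energy of the methyl member, -72.9 kcal/mol as that of the methoxymethyl member; the two differ by 2.6 kcal/mol, with the methoxymethyl member the lower.

The reaction energies in a conductor-like polarizable continuum model of acetonitrile are -71.6 kcal/mol (the methyl member) and -73.9 kcal/mol (the methoxymethyl member); the two differ by 2.3 kcal/mol, with the methoxymethyl member the lower.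

The difference, the methoxymethyl member's reaction energy less the methyl member's, is itself a reaction energy: that of a formal exchange, the methoxymethyl member's reaction run forwards and the methyl member's run backwards.

The methyl member's reaction energy shifts by -1.3 kcal/mol between the gas phase and the conductor-like model of acetonitrile; the methoxymethyl member's shifts by -1.0 kcal/mol; that takes the difference from -2.6 kcal/mol to -2.3 kcal/mol: a change of 0.3 kcal/mol.

From 504 reactions of this class 697 pairs were formed and counted: one reaction energy shifts by 1.3 kcal/mol and a pair's difference by 0.4 kcal/mol (median sizes); in eight pairs out of ten the difference changes by 1.1 kcal/mol at most; a lower member can be named in the gas phase in 438 pairs: in the conductor-like model of acetonitrile the same member is lower in 356, the other in 2, and the call is too close in 80; this pair was itself counted for the class.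

Given a further pair from this class, no correction is applied: the difference in the gas phase is taken over in the conductor-like model of acetonitrile, and eight times out of ten that misses by 1.1 kcal/mol or less; the ranking is kept in 356 of 438 ranked pairs; one reaction energy alone shifts by 1.3 kcal/mol in the median, at least double the 0.4 kcal/mol of a difference; what is measured is the change of medium, not the error of the continuum model.

The rule, applied to this pair, misses by 0.3 kcal/mol, within the 1.1 kcal/mol allowed; and the methoxymethyl member keeps the lower reaction energy from the gas phase to the conductor-like model of acetonitrile.

How often such an estimate holds was counted on some computed cases of the class; for further cases it may hold less often.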